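Bonds to make and break, from `[H]/[O+:3]=[C-:4]\[C:2](N)(C=C)[C:9]#C>>C#[C:9]/[C:4]([OH:3])=[C:2](\N)C=C`: C4-C9 forms, C2-C9 breaks. The class of this step gathers steps that start from one molecule, drawn from a public data set and recomputed alike, in each of which, as here, a carbon-carbon bond forms, a carbon-carbon bond breaks, a carbon-carbon single bond becomes a double bond and a carbon-oxygen double bond becomes a single bond. For the class it counts which bonds change and which of them share an atom, nothing else in the molecule; no member has more than 10 non-hydrogen atoms.

The reactant is one open-chain molecule, with no ring as drawn and a pair of formal charges on neighbouring atoms. O3 bears a hydrogen and the formal positive charge, and it is double-bonded to C4. C4 carries the formal negative charge and has no hydrogen, and its other bond goes to C2. C2 is a saturated carbon with four substituents: C4, an amino group, a vinyl group and an ethynyl group attached through C9. C9 is the inner alkyne carbon, triple-bonded to a terminal carbon that bears a hydrogen. C9 is the atom that changes partner, from C2 to C4, and it takes its triple bond along. C4-O3 drops to a single bond and C4-C2 rises to a double bond. At the saddle point three of the labelled atoms, C2, C4 and C9, form a ring, and O3 lies outside it. The product is a neutral enol with no formal charges: C4 now bears the hydroxyl group on O3 and the ethynyl group, and C2, double-bonded to C4, bears the amino and vinyl groups.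

Electronic energies in the gas phase, barriers from the minimum at the reactant end of the path; both levels on geometries from B3LYP-D3(BJ)/def2-SVP. The barrier of this step: 16.6 kcal/mol at B3LYP/def2-SVP; 17.0 kcal/mol at B3LYP-D3(BJ)/def2-SVP; the move, +0.4 kcal/mol. Of its class 62 steps are computed alike: for them that move has a median of +0.1 kcal/mol, and eight of ten lie between -0.1 kcal/mol and +0.5 kcal/mol: this step lies inside that span. A small median move, +0.1 kcal/mol: the allowance is what to mind; what carries over to a next step computed alike is the barrier at B3LYP/def2-SVP plus the class's median, with an allowance of 0.4 kcal/mol, as an estimate of the barrier at B3LYP-D3(BJ)/def2-SVP: the sum lay that near in eight of ten or more of the steps counted. With nothing added this step's barriers at B3LYP/def2-SVP and at B3LYP-D3(BJ)/def2-SVP lie 0.4 kcal/mol apart; adding the median gives 16.7 kcal/mol and leaves 0.3 kcal/mol: within the allowance. This step belongs to the 62 steps counted.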